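On the alkyne `[CH:9]#[C:1]CF` the triple bond C1-C9 has two different ends: C1 carries a fluoromethyl group, and C9 is the terminal carbon with its own hydrogen. The fluorine stands on the carbon next to C1. The second molecule, dimethylborane `C[BH:2]C`, has two methyl groups on B2 and a hydrogen, H2, on the same boron. The reaction as drawn is `FC[C:1]#[CH:9].C[BH:2]C>>C[B:2](C)[C:1](CF)=[CH2:9]`. As drawn, from left to right, this step is a hydroboration of an alkyne by a free monomeric borane, boron and hydrogen adding to one side over four centres. The product `[CH2:9]=[C:1](CF)[B:2](C)C` is a single molecule, an alkenylborane with a terminal methylene end. Two bonds form: C1-B2 joins the boron to the internal alkyne carbon, the one with the fluoromethyl group, and C9-H2 places the former boron hydrogen on the terminal carbon. One bond breaks: B2-H2 is lost from the borane. C1-C9, triple on the left side, is drawn double on the right side. Both reaction energies are taken between the separate, relaxed molecules of the two sides, the reactant side's energy being taken off the product side's; everything here is at B3LYP-D3(BJ)/def2-SVP in the gas phase, the geometries and harmonic frequencies too; throughout this class two molecules become one; 298.15 K, every species an ideal gas at 1 atm. This step's reaction energy is -56.7 kcal/mol in electronic energy and -41.1 kcal/mol in free energy: a correction of +15.6 kcal/mol. Two molecules end as one, so free motion has turned into vibration: the entropy term alone comes to +11.8 kcal/mol; the remaining +3.8 kcal/mol of the correction comes from zero-point energy and thermal enthalpy. Over 22,021 computed steps of every class in which two molecules become one (up to 28 non-hydrogen atoms), around a median of +18.1 kcal/mol, four in five of the corrections lie from +16.1 kcal/mol to +19.7 kcal/mol; so a step of no known class is estimated by its electronic reaction energy plus 18.1 kcal/mol, with 2.0 kcal/mol as the margin. That margin comes from the classes counted, most of them cycloadditions, and does not hold for every class: many steps that join two molecules add only about 15 kcal/mol. Narrowed to this class (104 counted steps) the median correction is +15.4 kcal/mol and four in five fall between +13.8 kcal/mol and +16.6 kcal/mol; the step told here stands inside that range. On a further step of the class the estimate of the reaction energy in free energy is its electronic reaction energy plus 15.4 kcal/mol, give or take 1.6 kcal/mol, that range's farthest reach from its median; the margins told here describe the correction's spread, not the reaction energy's accuracy. On this step, by the count of molecules alone, -56.7 kcal/mol plus 18.1 kcal/mol gives -38.6 kcal/mol, 2.5 kcal/mol from the computed -41.1 kcal/mol: outside the count's margin of 2.0 kcal/mol. By the class's median, -56.7 kcal/mol plus 15.4 kcal/mol, the estimate for this step is -41.3 kcal/mol: a gap of 0.2 kcal/mol to the computed -41.1 kcal/mol, inside the class's margin of 1.6 kcal/mol; of the two the class's rule lands nearer.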